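In `FC(F)(F)c1cn[nH:2][c:1](=[O:7])c1` the reacting atoms sit at one end of a six-membered ring: C1 carries O7, and its ring neighbour N2 carries H2. The trifluoromethyl group stands on a ring carbon with one further ring carbon between it and C1, and two ring atoms lie between it and N2. That group stands on no atom that gains or loses a bond, and on no neighbour of one. The second member, `CC(C)(C)c1cn[nH:2][c:1](=[O:7])c1`, has a tert-butyl group on the same carbon and is otherwise identical. Each ring meets one water molecule, and the step as drawn for the first member is `FC(F)(F)c1cn[nH:2][c:1](=[O:7])c1.[OH2:8]>>FC(F)(F)c1cn[n:2][c:1]([OH:7])c1.[OH2:8]`. H2-N2 breaks and H2-O8 forms; O8-H8 breaks and O7-H8 forms; C1-O7 drops to a single bond. What does the exchange of one group for the other, at that remove from the reacting atoms, do to the barrier? And how far has each of the four drawn bonds come at the transition state of each member?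

Unless the sentence names something else, read every energy as electronic energy at ωB97M-V/def2-TZVP on geometries from B3LYP-D3(BJ)/ma-def2-SVP (with p functions on hydrogen) in a conductor-like polarizable continuum model of water and every barrier as measured from the separated molecules; the geometries were optimised in that medium too. From the trifluoromethyl member to the tert-butyl member the barrier in electronic energy above the separated molecules at ωB97M-V/def2-TZVP//B3LYP-D3(BJ)/ma-def2-SVP (with p functions on hydrogen) in a conductor-like polarizable continuum model of water goes up by 1.2 kcal/mol, from 13.7 kcal/mol to 14.9 kcal/mol. For comparison, the barrier in electronic energy above the separated molecules at B3LYP-D3(BJ)/ma-def2-SVP (with p functions on hydrogen) in a conductor-like polarizable continuum model of water for the trifluoromethyl member, 12.4 kcal/mol, is lower than that for the tert-butyl member, 13.5 kcal/mol.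

Now the two transition states. Charges are IAO charges and bond orders are Wiberg bond orders in the IAO basis, at B3LYP-D3(BJ)/ma-def2-SVP (with p functions on hydrogen). The transition state is central in both members. How far has H2-N2 come, at the ring atom that gives up H2? The share of its change in bond order that H2-N2 has made at the transition state of the trifluoromethyl member, 64%, is larger than that at the transition state of the tert-butyl member, 45%. The bond that takes over H2 is H2-O8: the share of its change in bond order that H2-O8 has made at the transition state of the tert-butyl member, 47%, is smaller than that at the transition state of the trifluoromethyl member, 64%. At the transition state of the trifluoromethyl member, H2-O8 and H2-N2 are about equally far along. The other transfer runs from O8 to O7. How far have its two bonds come? The share of its change in bond order that O8-H8 has made at the transition state of the tert-butyl member, 65%, is larger than that at the transition state of the trifluoromethyl member, 40%, and the share of its change in bond order that O7-H8 has made at the transition state of the trifluoromethyl member, 40%, is smaller than that at the transition state of the tert-butyl member, 67%. O7-H8 and O8-H8 are about equally far along at the transition state of the trifluoromethyl member. With the two transfers set against each other within each member, at the transition state of the trifluoromethyl member, H2-N2 is further along than O8-H8, and at the transition state of the tert-butyl member, O8-H8 is further along than H2-N2.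

What charges sit on the reacting atoms? O8 stands between the two transfers: the charge on O8 at the transition state of the tert-butyl member, -0.79 e, is more negative than that at the transition state of the trifluoromethyl member, -0.61 e. On the ring, the charge on N2 at the transition state of the tert-butyl member, -0.14 e, is more positive than that at the transition state of the trifluoromethyl member, -0.20 e, and the charge on O7 at the transition state of the trifluoromethyl member, -0.56 e, is more negative than that at the transition state of the tert-butyl member, -0.52 e. Of the two hydrogens in transit, the charge on H2 at the transition state of the trifluoromethyl member, 0.33 e, is more positive than that at the transition state of the tert-butyl member, 0.30 e, and the charge on H8 at the transition state of the trifluoromethyl member, 0.35 e, and that at the transition state of the tert-butyl member, 0.33 e, are about the same. Where does the step end? The reaction energy in electronic energy between the separate, relaxed molecules of the two sides at ωB97M-V/def2-TZVP//B3LYP-D3(BJ)/ma-def2-SVP (with p functions on hydrogen) in a conductor-like polarizable continuum model of water for the trifluoromethyl member, 7.5 kcal/mol, and that for the tert-butyl member, 7.8 kcal/mol, are about the same.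

Does the progress of H2-O8 at the transition state go along with the barrier in this pair?

In this pair the lower barrier in electronic energy above the separated molecules at ωB97M-V/def2-TZVP//B3LYP-D3(BJ)/ma-def2-SVP (with p functions on hydrogen) in a conductor-like polarizable continuum model of water goes with the larger share of its change in bond order that H2-O8 has made at the transition state.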